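Start with the ring of atoms in which the bonds change, and take it from the step as drawn: `CC/[C:4](=[CH:8]/C)[O:5][B:1](C)C.[CH2:7]=[O:6]>>CC[C:4]([C@@H:8](C)[CH2:7][O:6][B:1](C)C)=[O:5]`. Follow the labels round: B1, O5, C4, C8, C7, O6, and back to B1. At the saddle point these six reacting atoms form a ring, and its shape is a chair. What changes as you go round it? C8-C7 forms and B1-O6 forms, which makes two new bonds. O5-B1 breaks. C4-O5 rises to a double bond, while C8-C4 and O6-C7 each drop to a single bond. The step drawn here, read from left to right, is an aldol addition of a boron enolate to an aldehyde over a ring of six in which boron passes from the enolate's oxygen to the aldehyde's.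

You have the saddle point and the minima on both sides optimised at B3LYP-D3(BJ)/def2-SVP, and every other level you meet in this case is a single point on those geometries. What do you want to ask of them? How high is the barrier at each level, what is the reaction energy there, and how far does each barrier stand from the figure at the geometry's own level?

What follows is electronic energy at B3LYP-D3(BJ)/def2-SVP in the gas phase wherever nothing else is named, with each barrier counted from the separated molecules. Where do you begin? Your reference is a barrier in electronic energy above the separated molecules at B3LYP-D3(BJ)/def2-SVP in the gas phase that comes to 2.7 kcal/mol. Across the whole step the calculation gives a -35.3 kcal/mol reaction energy in electronic energy between the separate, relaxed molecules of the two sides at B3LYP-D3(BJ)/def2-SVP in the gas phase.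

Now the other levels, one name after another. What does B3LYP/def2-SVP give for the climb? The calculation arrives at a barrier in electronic energy above the separated molecules at B3LYP/def2-SVP//B3LYP-D3(BJ)/def2-SVP in the gas phase that comes to 8.3 kcal/mol. For the two sides of the step it has a -31.7 kcal/mol reaction energy in electronic energy between the separate, relaxed molecules of the two sides at B3LYP/def2-SVP//B3LYP-D3(BJ)/def2-SVP in the gas phase. Set against B3LYP-D3(BJ)/def2-SVP, B3LYP/def2-SVP//B3LYP-D3(BJ)/def2-SVP raises the barrier, counted from the separated molecules, by 5.6 kcal/mol, both in electronic energy in the gas phase.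

The next two levels carry one basis set in their names, and you take them as a pair. How high is the barrier at PBE0-D3(BJ)/def2-TZVP? The computed answer is a barrier in electronic energy above the separated molecules at PBE0-D3(BJ)/def2-TZVP//B3LYP-D3(BJ)/def2-SVP in the gas phase that comes to 5.7 kcal/mol. Across the step you then have a -36.1 kcal/mol reaction energy in electronic energy between the separate, relaxed molecules of the two sides at PBE0-D3(BJ)/def2-TZVP//B3LYP-D3(BJ)/def2-SVP in the gas phase. Set against B3LYP-D3(BJ)/def2-SVP, PBE0-D3(BJ)/def2-TZVP//B3LYP-D3(BJ)/def2-SVP raises the barrier, counted from the separated molecules, by 3.0 kcal/mol, both in electronic energy in the gas phase.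

And its partner, M06-2X/def2-TZVP? Here you find a barrier in electronic energy above the separated molecules at M06-2X/def2-TZVP//B3LYP-D3(BJ)/def2-SVP in the gas phase that comes to 6.0 kcal/mol. The two sides of the step stand apart by a -33.8 kcal/mol reaction energy in electronic energy between the separate, relaxed molecules of the two sides at M06-2X/def2-TZVP//B3LYP-D3(BJ)/def2-SVP in the gas phase. Set against B3LYP-D3(BJ)/def2-SVP, M06-2X/def2-TZVP//B3LYP-D3(BJ)/def2-SVP raises the barrier, counted from the separated molecules, by 3.3 kcal/mol, both in electronic energy in the gas phase.

That leaves ωB97X-D/6-311+G(d,p), whose name carries a basis set of its own. For the climb the calculation gives a barrier in electronic energy above the separated molecules at ωB97X-D/6-311+G(d,p)//B3LYP-D3(BJ)/def2-SVP in the gas phase that comes to 8.4 kcal/mol. For the whole step you write down a -35.1 kcal/mol reaction energy in electronic energy between the separate, relaxed molecules of the two sides at ωB97X-D/6-311+G(d,p)//B3LYP-D3(BJ)/def2-SVP in the gas phase. Set against B3LYP-D3(BJ)/def2-SVP, ωB97X-D/6-311+G(d,p)//B3LYP-D3(BJ)/def2-SVP raises the barrier, counted from the separated molecules, by 5.7 kcal/mol, both in electronic energy in the gas phase.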